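The bonds to make and break are all in the drawing: `[BH3-:6][NH3+:5].C[C:9](C)=[N:7]c1ccc(Br)cc1>>[BH2:6][NH2:5].C[CH:9](C)[NH:7]c1ccc(Br)cc1`. H5-N7 and H6-C9 form, while H5-N5 and B6-H6 break. As drawn, from left to right, this step is a transfer of two hydrogens from an amine borane to an imine. Reading the two sides, H5 starts on N5 and ends on N7, and H6 starts on B6 and ends on C9. C9-N7 drops to a single bond.

The saddle point and the minima on both sides were optimised at B3LYP-D3(BJ)/def2-SVP, and every other level here is a single point on those structures. As someone who plans reactions, I have two plain questions. How high is the saddle point above the two starting molecules? And how far does that number differ from one level to the next?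

Unless something else is named, an energy here is an electronic energy at B3LYP-D3(BJ)/def2-SVP in the gas phase, and a barrier is counted from the separated molecules. On this basis the step needs a barrier of 5.3 kcal/mol in electronic energy above the separated molecules at B3LYP-D3(BJ)/def2-SVP in the gas phase. The level nearest in name gives a barrier of 13.3 kcal/mol in electronic energy above the separated molecules at B3LYP/def2-SVP//B3LYP-D3(BJ)/def2-SVP in the gas phase. Another functional on the same basis set gives a barrier of 2.9 kcal/mol in electronic energy above the separated molecules at PBE0-D3(BJ)/def2-SVP//B3LYP-D3(BJ)/def2-SVP in the gas phase. Keeping that functional and changing the basis set yields a barrier of 6.8 kcal/mol in electronic energy above the separated molecules at PBE0-D3(BJ)/def2-TZVP//B3LYP-D3(BJ)/def2-SVP in the gas phase. A further functional on the first basis set delivers a barrier of 6.9 kcal/mol in electronic energy above the separated molecules at ωB97X-D/def2-SVP//B3LYP-D3(BJ)/def2-SVP in the gas phase. The final level pairs yet another functional with the second basis set and delivers a barrier of 12.4 kcal/mol in electronic energy above the separated molecules at ωB97M-V/def2-TZVP//B3LYP-D3(BJ)/def2-SVP in the gas phase.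

Now the other end of the step, where the products `BN` and `CC(C)Nc1ccc(Br)cc1` are set against `[BH3-][NH3+]` and `CC(C)=Nc1ccc(Br)cc1`. How much energy separates the two sides? The calculation shows a -29.1 kcal/mol reaction energy in electronic energy between the separate, relaxed molecules of the two sides at B3LYP-D3(BJ)/def2-SVP in the gas phase. Beside it stands a -28.8 kcal/mol reaction energy in electronic energy between the separate, relaxed molecules of the two sides at B3LYP/def2-SVP//B3LYP-D3(BJ)/def2-SVP in the gas phase. The next pair of levels shows a -29.5 kcal/mol reaction energy in electronic energy between the separate, relaxed molecules of the two sides at PBE0-D3(BJ)/def2-SVP//B3LYP-D3(BJ)/def2-SVP in the gas phase and a -27.8 kcal/mol reaction energy in electronic energy between the separate, relaxed molecules of the two sides at PBE0-D3(BJ)/def2-TZVP//B3LYP-D3(BJ)/def2-SVP in the gas phase. The remaining two show a -31.5 kcal/mol reaction energy in electronic energy between the separate, relaxed molecules of the two sides at ωB97X-D/def2-SVP//B3LYP-D3(BJ)/def2-SVP in the gas phase and a -28.4 kcal/mol reaction energy in electronic energy between the separate, relaxed molecules of the two sides at ωB97M-V/def2-TZVP//B3LYP-D3(BJ)/def2-SVP in the gas phase.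

Back to the barrier, with the differences taken level by level in the same order. For the level nearest in name, set against B3LYP-D3(BJ)/def2-SVP, B3LYP/def2-SVP//B3LYP-D3(BJ)/def2-SVP raises the barrier, counted from the separated molecules, by 8.0 kcal/mol, both in electronic energy in the gas phase. With the second functional, set against B3LYP-D3(BJ)/def2-SVP, PBE0-D3(BJ)/def2-SVP//B3LYP-D3(BJ)/def2-SVP lowers the barrier, counted from the separated molecules, by 2.4 kcal/mol, both in electronic energy in the gas phase. Once the basis set is changed, set against B3LYP-D3(BJ)/def2-SVP, PBE0-D3(BJ)/def2-TZVP//B3LYP-D3(BJ)/def2-SVP raises the barrier, counted from the separated molecules, by 1.5 kcal/mol, both in electronic energy in the gas phase. For the further functional, set against B3LYP-D3(BJ)/def2-SVP, ωB97X-D/def2-SVP//B3LYP-D3(BJ)/def2-SVP raises the barrier, counted from the separated molecules, by 1.6 kcal/mol, both in electronic energy in the gas phase. Finally, set against B3LYP-D3(BJ)/def2-SVP, ωB97M-V/def2-TZVP//B3LYP-D3(BJ)/def2-SVP raises the barrier, counted from the separated molecules, by 7.1 kcal/mol, both in electronic energy in the gas phase.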